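Question: how do the four cycloaddition paths open to `CC[C:3]([CH:1]=[CH2:8])=[CH2:7]` and `C=CC(=O)[CH:5]=[CH2:4]` compare at their transition states?

In the diene the ethyl group sits on C3, and C3 is bonded to C1 and to the methylene end C7. The other methylene end, C8, is bonded to C1. The partner has the carbonyl group on C5, and C4 is its methylene end. The carbonyl carbon also carries a vinyl group that stays out of the reaction.

Two bonds form in every path, and the ends can pair in two ways. The meta pairing is `CC[C:3]([CH:1]=[CH2:8])=[CH2:7].C=CC(=O)[CH:5]=[CH2:4]>>C=CC(=O)[C@H:5]1[CH2:7][C:3](CC)=[CH:1][CH2:8][CH2:4]1`: C8-C4 and C7-C5 form, and the ring of `C=CC(=O)[C@@H]1CCC=C(CC)C1` closes. The para pairing is `CC[C:3]([CH:1]=[CH2:8])=[CH2:7].C=CC(=O)[CH:5]=[CH2:4]>>C=CC(=O)[C@@H:5]1[CH2:8][CH:1]=[C:3](CC)[CH2:7][CH2:4]1`: C8-C5 and C7-C4 form, and the ring of `C=CC(=O)[C@@H:5]1[CH2:8][CH:1]=[C:3](CC)[CH2:7][CH2:4]1` closes. In both pairings C1-C3 rises to a double bond. C8-C1, C3-C7 and C4-C5 each drop to a single bond. The reacting atoms form a ring of six atoms at the transition state in all four paths. Each pairing can go endo or exo, which gives the endo meta, exo meta, endo para and exo para paths, and in all four the carbonyl group is s-cis to the reacting C4-C5 double bond.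

The forecaster reasoned that pairing C7 with C4 would give the best orbital match. The forecaster expected the para paths to come in below the meta paths. For para, the endo approach should edge out exo through a small extra orbital overlap. For meta, the forecaster argued that an endo carbonyl group would bump into the ethyl group on C3. The forecaster expected that the barriers would rise from endo para through exo para and exo meta to endo meta.

The level is ωB97M-V/def2-TZVP//B3LYP-D3(BJ)/def2-SVP in the gas phase, the energies are given in electronic energy and a barrier is counted from the separated molecules, unless something else is named. On the order of the four paths, the blind forecast that the barriers would rise in the order the endo para path, the exo para path, the exo meta path and the endo meta path does not hold: in rising order of the barrier in electronic energy above the separated molecules at ωB97M-V/def2-TZVP//B3LYP-D3(BJ)/def2-SVP in the gas phase: the endo meta path, 13.6 kcal/mol, and the endo para path, 13.7 kcal/mol, about the same; the exo para path, 15.2 kcal/mol, and the exo meta path, 15.6 kcal/mol, about the same. The endo meta path and the endo para path lie too close to name a winner. Looking at that pair alone, the barrier in electronic energy above the separated molecules at ωB97M-V/def2-TZVP//B3LYP-D3(BJ)/def2-SVP in the gas phase of the endo para path and that of the endo meta path lie 0.1 kcal/mol apart, which counts as about the same. Within the meta pairing, the barrier in electronic energy above the separated molecules at ωB97M-V/def2-TZVP//B3LYP-D3(BJ)/def2-SVP in the gas phase of the exo meta path lies 2.0 kcal/mol above that of the endo meta path. Across the two pairings, the barrier in electronic energy above the separated molecules at ωB97M-V/def2-TZVP//B3LYP-D3(BJ)/def2-SVP in the gas phase of the exo para path lies 1.6 kcal/mol above that of the endo meta path.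

What do the transition states look like? By bond order is meant the Wiberg bond order in the IAO basis, by charge the IAO charge, at B3LYP-D3(BJ)/def2-SVP. The transition state is early in all four paths.

Take the meta pairing, with its new bonds C8-C4 and C7-C5. C8-C4 has made 48% of its change in bond order at the transition state of the endo meta path, while C7-C5 has made 22% of its change in bond order. The exo partner of this path comes next: C8-C4 has made 45% of its change in bond order at the transition state of the exo meta path, while C7-C5 has made 24% of its change in bond order. Read bond by bond, C8-C4 is further along than C7-C5 at the transition state of the endo meta path, and C8-C4 is further along than C7-C5 at the transition state of the exo meta path.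

The para pairing has the new bonds C8-C5 and C7-C4. C8-C5 has made 20% of its change in bond order at the transition state of the endo para path, while C7-C4 has made 44% of its change in bond order. For its exo partner, C8-C5 has made 23% of its change in bond order at the transition state of the exo para path, while C7-C4 has made 46% of its change in bond order. Read the same way, at the transition state of the endo para path, C8-C5 is less advanced than C7-C4, and at the transition state of the exo para path, C7-C4 is further along than C8-C5.

A second set of barriers can stand beside the first. The endo meta path has a barrier on the endo meta path of 6.3 kcal/mol in electronic energy above the separated molecules at B3LYP-D3(BJ)/def2-SVP in the gas phase. The endo para path has a barrier on the endo para path of 5.7 kcal/mol in electronic energy above the separated molecules at B3LYP-D3(BJ)/def2-SVP in the gas phase. The exo para path has a barrier on the exo para path of 8.1 kcal/mol in electronic energy above the separated molecules at B3LYP-D3(BJ)/def2-SVP in the gas phase. The exo meta path has a barrier on the exo meta path of 8.5 kcal/mol in electronic energy above the separated molecules at B3LYP-D3(BJ)/def2-SVP in the gas phase.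

What of the products of the four paths? In rising order of the reaction energy in electronic energy between the separate, relaxed molecules of the two sides at ωB97M-V/def2-TZVP//B3LYP-D3(BJ)/def2-SVP in the gas phase: the endo meta path, -47.1 kcal/mol, and the endo para path, -47.1 kcal/mol, and the exo meta path, -47.1 kcal/mol, and the exo para path, -47.1 kcal/mol, about the same.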